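The reactant `C=[C:7](C)[CH2:5][O:6][CH:3](O)[CH3:9]` is an ether whose oxygen O6 links two carbon fragments. On one side stands C3, which carries a hydroxyl group, a hydrogen and the methyl carbon C9; H9 is one of the hydrogens on C9. On the other side stands the methylene carbon C5, which is joined to C7, a carbon of the methallyl double bond that also bears a methyl group. The products are `[CH2:9]=[CH:3]O`, `[CH2:5]=[O:6]` and `C=[CH:7]C`. Read against the reactant, they fix what has to happen. C9-H9 breaks, C3-O6 breaks and C5-C7 breaks, while C7-H9 forms. C3-C9 rises to a double bond in the enol, and C5-O6 rises to a double bond in formaldehyde. The atoms H9, C9, C3, O6, C5 and C7 make up a ring of six atoms at the transition state.

From the structures alone, the forecaster reasoned that three single bonds have to stretch at once with only one new single bond in return, and it reasoned that the barrier should therefore exceed that of an ordinary step of the retro-ene kind. The forecaster argued that the lone pair of the hydroxyl group on C3 would push O6 out, so that the bonds between heavy atoms should loosen ahead of the hydrogen shift. Within that shift, C9-H9 was expected to be stretched before C7-H9 has tightened. The forecaster inferred that the transition state should be late, since the heavy-atom reorganisation would have to come before the hydrogen settles. It reasoned further that this unevenness would make the path run in two stages over a single saddle.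

Two conventions are needed before the path is followed. For the energies, unless something else is named, an energy here is an electronic energy at B3LYP-D3(BJ)/def2-SVP in the gas phase, and a barrier is counted from the minimum at the reactant end of the path. For the electronic descriptors, charges are IAO charges and bond orders are Wiberg bond orders in the IAO basis.

The place to begin is near the reactant end of the stretch, with attention to the distance between H9 and its acceptor carbon and to the two heavy-atom bonds around O6 and C5: at 4% of the stretch of the path in which the bonds change the electronic energy at B3LYP-D3(BJ)/def2-SVP in the gas phase is 25.9 kcal/mol above the minimum at the reactant end of the path, with C7-H9 at 1.89 Å (bond order 0.04), C9-H9 at 1.08 Å (0.90), C3-O6 at 1.64 Å (0.81), C5-C7 at 1.59 Å (0.97).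

What to look at next is the hydrogen between its two carbons, and the state of the ether bond and the carbon-carbon bond at the top of the profile. The calculation locates the summit as follows: at 54% of that stretch the energy is 84.0 kcal/mol, with C7-H9 at 1.31 Å (bond order 0.49), C9-H9 at 1.44 Å (0.39), C3-O6 at 2.07 Å (0.29), C5-C7 at 1.97 Å (0.47). Regarding the two bonds that meet at C7, at the transition state, C5-C7 and C7-H9 are about equally far along.

The reaction has to pass over an 84.0 kcal/mol barrier in electronic energy above the minimum at the reactant end of the path at B3LYP-D3(BJ)/def2-SVP in the gas phase. A single-point energy on the same geometries yields a 93.1 kcal/mol barrier in electronic energy above the minimum at the reactant end of the path at ωB97M-V/def2-TZVP//B3LYP-D3(BJ)/def2-SVP in the gas phase. On the size of the barrier, the blind forecast of 58.0 kcal/mol for the barrier in electronic energy above the minimum at the reactant end of the path at B3LYP-D3(BJ)/def2-SVP in the gas phase lies 26.0 kcal/mol under the calculated value.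

Where does the saddle stand among the bond changes? The blind forecast that the transition state would be late does not hold: judged by how far the bond changes have come, the transition state is central.

As for the sequence of the two bonds to H9, the forecast that C9-H9 would change before C7-H9 along the path has the bond orders leaning in its favour: at the transition state they put C9-H9 ahead, though it does not lead by enough on every measure for a firm call.

There remains the overall form of the profile: the forecast that the path would run in two stages does not hold: the path runs in one stage.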